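`CC[C@H:5]1[C:3](=O)[C:4](OC)=[C:2]1OC`

The bonds to be made and broken lie among C2, C3, C4 and C5 in this reaction: `CC[C@H:5]1[C:3](=O)[C:4](OC)=[C:2]1OC>>CC/[CH:5]=[C:2](/OC)[C:4](OC)=[C:3]=O`. The step drawn here, read from left to right, is an electrocyclic ring opening of a cyclobutenone to a vinylketene. The reactant, `CC[C@H:5]1[C:3](=O)[C:4](OC)=[C:2]1OC`, is a four-membered ring of carbon atoms, running C5, C3, C4, C2 and back to C5. C3 is the carbonyl carbon, with its oxygen doubly bonded outside the ring and C4 and C5 as its ring neighbours. C4 and C2 are joined by the ring double bond, and each of them carries a methoxy group. C5 is the saturated carbon of the ring. It carries an ethyl group and a hydrogen, is joined to C3 on one side and C2 on the other, and is drawn as a stereocentre. One molecule goes in and one comes out, and the two sides are isomers: no atom is added and none leaves. C3-C5 breaks, and the ring opens there. No new connection between atoms forms. C3-C4 rises to a double bond. C2-C5 rises to a double bond. C4-C2 drops to a single bond. The oxygen on C3, both methoxy groups, the ethyl group and the hydrogen on C5 all stay on the carbons that held them. The product, `CC/[CH:5]=[C:2](/OC)[C:4](=[C:3]=O)OC`, is an open chain. C3 now has double bonds to its oxygen and to C4, which makes up the ketene end. C5 is no longer a stereocentre: it bears the ethyl group and the hydrogen on its new double bond to C2, and the ethyl group and the methoxy group on C2 are drawn on opposite sides of that bond. Counted from the minimum at the reactant end of the path: electronic energies, gas phase, geometries from B3LYP-D3(BJ)/def2-SVP throughout. This step's barrier is 30.2 kcal/mol at B3LYP-D3(BJ)/def2-SVP and 28.0 kcal/mol at B3LYP-D3(BJ)/def2-TZVP: it moves by -2.2 kcal/mol. The class's own record, 95 steps computed alike: a median move of -1.4 kcal/mol, eight of ten from -1.9 kcal/mol to -1.1 kcal/mol: this step lies under the lower end of that span. The barrier at B3LYP-D3(BJ)/def2-SVP with the class's median added came within 0.5 kcal/mol of the barrier at B3LYP-D3(BJ)/def2-TZVP in eight of ten or more of these steps: allow for as much on a next step of the class. For this step the sum is 28.8 kcal/mol and the barrier at B3LYP-D3(BJ)/def2-TZVP 28.0 kcal/mol: 0.8 kcal/mol apart, outside the allowance; with nothing added the two barriers lie 2.2 kcal/mol apart; this step is one of the 95 steps counted.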